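The forecaster could see the structures, the bonds that change, the level, the medium and what was asked; it could see no number from the calculation. The step in question is `COc1ccccc1[B:9](C)[CH2:2][C:5]#[N:6]>>COc1ccccc1[B:9](C)[N:6]=[C:5]=[CH2:2]`. The step drawn here, read from left to right, is a 1,3 shift of boron from carbon to nitrogen in alpha-boryl nitriles.

What stands in the drawing? Boron B9 bears a methyl group and an aryl ring, and that ring has a methoxy group on the carbon next to the one bound to boron. In the reactant B9 is also bound to C2, the methylene end of a cyanomethyl group, and C5 is joined to N6 by a triple bond. B9-C2 breaks and B9-N6 forms. In the drawn product C2-C5 is a double bond, and C5-N6 is a double bond too.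

What might someone reason from these structures alone? The forecaster pictured boron bridging C2 and N6 with the nitrile bent at C5. It reasoned that the nitrogen lone pair would enter the vacant orbital on boron. It also reasoned that the B9-C2 sigma bond would give its electrons to the carbon-nitrogen pi system.

What would set the height of the barrier? The forecaster thought the methoxy group would coordinate weakly to boron in the reactant. It reasoned that this contact would have to be given up on the way to the saddle point. The forecaster concluded that this loss and the bending of the nitrile would both add to the barrier.

What shape should the saddle point have? The forecaster reasoned that the product would be the less stable end of the step. It expected a central transition state for a nearly synchronous migration. It expected B9-C2 to be stretched at that point and B9-N6 to be still long, with both bonds partial.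

How high is the climb in the calculation? For the energies that follow, unless something else is named, barriers are counted from the reactant at its lowest located minimum and given in free energy (harmonic, 1 M), in the gas phase, at ωB97M-V/def2-TZVP//B3LYP-D3(BJ)/def2-SVP. Keeping the structures of the saddle point and of the minima on both sides as B3LYP-D3(BJ)/def2-SVP gave them, the barrier in free energy (harmonic, 1 M) above the reactant at its lowest located minimum in the gas phase is 29.3 kcal/mol at B3LYP-D3(BJ)/def2-SVP, 29.9 kcal/mol at B3LYP/6-31G(d), 29.7 kcal/mol at B3LYP-D3(BJ)/6-31G(d), 30.9 kcal/mol at ωB97X-D/6-311+G(d,p) and 28.8 kcal/mol at ωB97M-V/def2-TZVP. The blind forecast of 24.0 kcal/mol for the barrier in free energy (harmonic, 1 M) above the reactant at its lowest located minimum at ωB97M-V/def2-TZVP//B3LYP-D3(BJ)/def2-SVP in the gas phase lies 4.8 kcal/mol under the calculated value.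

What does a surrounding continuum do to that climb? In the calculation, the barrier, counted from the reactant at its lowest located minimum, rises by 2.0 kcal/mol on the way from the gas phase into a conductor-like polarizable continuum model of acetonitrile, at B3LYP-D3(BJ)/def2-SVP, in electronic energy. Beside that, the barrier, counted from the reactant at its lowest located minimum, rises by 1.1 kcal/mol on the way from the gas phase into a conductor-like polarizable continuum model of toluene, at B3LYP-D3(BJ)/def2-SVP, in electronic energy.

What kind of path leads over the top? The path runs in one stage. The saddle point carries a single imaginary frequency of 259i cm-1.

How long are the two changing bonds up there? On the carbon side the optimised structures have B9-C2 at 1.61 Å at the reactant end of the path and B9-C2 at 2.10 Å at the transition state. The forecast of 2.02 Å for B9-C2 is 0.08 Å shorter than the calculated value and counts as a hit. On the nitrogen side they have B9-N6 at 1.41 Å at the product end of the path and B9-N6 at 1.69 Å at the transition state. The forecast of 1.88 Å for B9-N6 is 0.19 Å longer than the calculated value.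

What do the electrons do on the way? The charges are IAO charges and the bond orders are of Wiberg's kind, in the IAO basis, at B3LYP-D3(BJ)/def2-SVP. The saddle point shows a bond order of 0.62 for B9-N6 at the transition state and a bond order of 0.41 for B9-C2. Along the chain of C2, C5 and N6 stand a bond order of 1.41 for C2-C5 and a bond order of 2.18 for C5-N6. Boron carries 0.32 e on B9 at the reactant end of the path and 0.33 e on B9 at the transition state. The methylene carbon carries -0.41 e on C2 at the reactant end of the path and -0.36 e on C2 at the transition state.

How is the motion across the top shared out? B9-C2 makes up 81% of the stretching of the two forming and breaking bonds in the imaginary mode. The remainder is given by its own figure: B9-N6 makes up 19% of the stretching of the two forming and breaking bonds in the imaginary mode.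

Where on the path does the saddle point stand? B9-N6 has made 50% of its change in bond order at the transition state. Likewise, B9-C2 has made 63% of its change in bond order. On average the two forming and breaking bonds stand at 56% of their change in bond order. The calculation assigns the step a synchronicity of 0.88 at the transition state. The blind forecast that the transition state would be central holds: the saddle point is central.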